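How high is the barrier in this step, and how long are the reacting bonds at the transition state: `CC(C)[C@]1(C(=O)NCc2cc(C(F)(F)F)cc(C(F)(F)F)c2)CC[C@@H]([N:9](CCC[CH2:1][Br:6])C2Cc3ccccc3C2)C1>>CC(C)[C@]1(C(=O)NCc2cc(C(F)(F)F)cc(C(F)(F)F)c2)CC[C@@H]([N+:9]2(C3Cc4ccccc4C3)CCC[CH2:1]2)C1.[Br-:6]`?

Begin with the drawing. N9 is a tertiary amine nitrogen with three carbon groups on it: a carbon of the substituted cyclopentane ring, a ring carbon of the indane unit, and a chain of four carbons. C1 is the terminal methylene of that chain, and it bears Br6. In the product, N9 carries four carbon groups and a formal positive charge, and Br6 stands apart as bromide. The new ring has five members. N9-C1 forms and C1-Br6 breaks. In kind, the step is a displacement of bromide by an amine of the same chain, which closes a ring.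

The forecaster reasoned from the structures alone. The forecaster reasoned that a neutral molecule turning into an ion pair would pay for its charge separation internally, and that this cost should set the barrier. It judged that the tether would make ring closure cheap. The forecaster thought that the two ring substituents on N9 would add cost, and that they might also help carry the positive charge. It reasoned that bromide should leave readily. It argued that the nearby amide hydrogen could stabilise the departing bromide. The forecaster pictured a late, strongly polarised transition state. It expected C1-Br6 to be stretched beyond its normal length there, and it expected N9-C1 to be longer than a finished bond. The forecaster balanced these factors and guessed a value for the barrier.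

Now for the calculation. Two lengths frame the question: C1-Br6 measuring 1.96 Å at the reactant end of the path, and N9-C1 measuring 1.51 Å at the product end of the path. Set beside them N9-C1 at 2.12 Å and C1-Br6 at 2.42 Å in the transition structure. The guess of 2.08 Å for N9-C1 was 0.04 Å too short. For the breaking bond, the forecast of 2.55 Å for C1-Br6 came out 0.13 Å too long.

How far has each bond changed? Here GFN2-xTB gave the bond orders, of Wiberg's kind. The saddle point has N9-C1 with a bond order of 0.28 at the transition state, and C1-Br6 with a bond order of 0.60. The transition state thus lies earlier than the late one that the forecaster pictured.

That leaves the energies. The source of the coordinates and energies is the neural network potential OrbMol v2. Values are gas-phase free energy (Grimme's treatment of low modes, 298 K, 1 atm), counted from the path's first minimum, where nothing else is named. The climb comes out as a barrier of 25.8 kcal/mol. The blind guess of 21.0 kcal/mol for the barrier proved 4.8 kcal/mol too low. The step closes with a reaction energy of -4.3 kcal/mol between the path's two minima, where the products remain together as an ion pair. The path began from a single starting conformer. The potential approximates ωB97M-V with def2-TZVPD.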